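The bonds that have to be made and broken are read from the labelled reaction, `COc1ccc([C:9](=[O:6])[CH:7]=[C:3]=[O:2])cc1.CO[C:10]#[CH:5]>>COc1ccc(-[c:9]2[o:6][c:10](OC)[cH:5][c:3](=[O:2])[cH:7]2)cc1`. The step drawn here, read from left to right, is a [4+2] cycloaddition of an alpha-oxoketene with an alkyne to a 4H-pyran-4-one. The alpha-oxoketene `COc1ccc([C:9](=[O:6])[CH:7]=[C:3]=[O:2])cc1` holds a ketone, with O6 as its oxygen and a para-methoxyphenyl group on C9, and a ketene unit, whose central carbon C3 is the one bonded to O2; C7, which joins the two units, carries a hydrogen. The partner `CO[C:10]#[CH:5]` is a terminal alkyne: C10 carries a methoxy group and C5 a hydrogen. The product `COc1ccc(-[c:9]2[o:6][c:10](OC)[cH:5][c:3](=[O:2])[cH:7]2)cc1` is one molecule, a six-membered ring with O6 as its ring oxygen, a ring carbonyl at C3, the para-methoxyphenyl group on C9 and the methoxy group on C10. Two bonds form: O6-C10 closes between the ketone oxygen and the alkyne carbon bearing the methoxy group, and the new bond C3-C5 joins the central ketene carbon to the alkyne carbon bearing hydrogen. No bond breaks, and no atom leaves. What is gone from the drawing is multiple bonding: O6-C9 drops to a single bond, C7-C3 drops to a single bond, and C10-C5 passes from triple to double. C9-C7 rises to a double bond. A reaction energy here is the product side's energy less the reactant side's, taken between the separate, relaxed molecules of the two sides; throughout this class two molecules become one; energies, geometries and harmonic frequencies alike come from B3LYP-D3(BJ)/def2-SVP, gas phase. For this step the calculation gives a reaction energy of -73.9 kcal/mol in electronic energy and of -68.6 kcal/mol with zero-point energy: its correction is +5.3 kcal/mol. The correction is a change in zero-point energy, the energy that every vibration keeps even at absolute zero: where two molecules join, part of their translation and rotation turns into new vibrations, which add to the product side's zero-point energy. Leaving the class aside and counting all 22,029 computed steps in which two molecules become one, none larger than 28 non-hydrogen atoms, the median of the corrections is +4.5 kcal/mol and four in five fall between +3.4 kcal/mol and +5.6 kcal/mol; where no class is known, add 4.5 kcal/mol to the electronic reaction energy and keep a margin of 1.1 kcal/mol. That count is mostly of cycloadditions, though, and a whole class of any kind can lie outside its margin. Within the class, over 277 counted steps, the correction has its median at +5.6 kcal/mol; +5.1 kcal/mol to +6.2 kcal/mol holds four of five; this step lies inside that range. Knowing the class sharpens the estimate: add 5.6 kcal/mol to the electronic reaction energy of a further step to reach the one with zero-point energy, margin 0.6 kcal/mol, as far as that range reaches from the median; such a margin covers the correction alone and says nothing of how accurate either reaction energy is. On this step, by the count of molecules alone, -73.9 kcal/mol plus 4.5 kcal/mol gives -69.4 kcal/mol, 0.8 kcal/mol from the computed -68.6 kcal/mol: inside the count's margin of 1.1 kcal/mol. The class's rule yields -73.9 kcal/mol plus 5.6 kcal/mol, that is -68.3 kcal/mol, and leaves 0.3 kcal/mol to the computed -68.6 kcal/mol: inside the class's margin of 0.6 kcal/mol; the nearer estimate is the class's.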